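`COc1ccccc1[C:8]1=[C:4](C#N)[C@H:9]2O[C@@H:3]1[CH:5]=[CH:6]2>>COc1ccccc1[C:8]#[C:4]C#N.o1[cH:9][cH:6][cH:5][cH:3]1`

`CC(=O)N(C)[C:8]1=[C:4](C#N)[C@H:9]2O[C@@H:3]1[CH:5]=[CH:6]2>>CC(=O)N(C)[C:8]#[C:4]C#N.o1[cH:9][cH:6][cH:5][cH:3]1`

One class holds both reactions shown: taken from left to right as drawn, either one is a retro-Diels-Alder loss of an alkyne from a 7-oxanorbornadiene to a furan.

The single change between the two structures is the group on C8: the 2-methoxyphenyl member carries a benzene ring there, bound through one ring carbon and with a methoxy group on the neighbouring ring carbon, and the acetyl(methyl)amino member carries a nitrogen atom that bears a methyl group and an acetyl group. The left-hand side of each reaction is one bicyclic molecule. Its bridgehead carbons C3 and C9 are linked by three bridges: a single oxygen atom, the doubly bonded pair C5 and C6, and the doubly bonded pair C8 and C4, with a cyano group on C4. The right-hand side is two molecules: an alkyne containing C8 and C4, and furan, a five-membered ring of the oxygen atom with C3, C5, C6 and C9. In both members, two bonds break, C9-C4 and C3-C8, and no bond joins two atoms that were unbonded on the left-hand side. C8-C4 rises to a triple bond, C9-C6 and C5-C3 each rise to a double bond, and C6-C5 drops to a single bond. On the left-hand side the changed group sits on C8 itself, an atom whose bonds change. On the right-hand side it sits on C8 of the alkyne, at the end opposite the cyano-bearing C4, and the furan is the same molecule in both members.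

Reactants and products keep the structures optimised at B3LYP-D3(BJ)/def2-SVP, at whichever level their energy is computed; a difference of 1.0 kcal/mol or less is too close to call; above that, the lower reaction energy is the more negative or less positive one; one definition serves both members: right-hand side less left-hand side, taken between the separate, relaxed molecules of the two sides; only the level changes; the reaction energies stay electronic and in the gas phase.

The 2-methoxyphenyl member's reaction energy at B3LYP-D3(BJ)/def2-SVP amounts to 13.8 kcal/mol, the acetyl(methyl)amino member's to 16.1 kcal/mol; the two differ by 2.3 kcal/mol, with the 2-methoxyphenyl member the lower.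

At ωB97M-V/def2-TZVP, 18.0 kcal/mol is computed as the reaction energy of the 2-methoxyphenyl member, 21.5 kcal/mol as that of the acetyl(methyl)amino member, so that the 2-methoxyphenyl member lies 3.5 kcal/mol lower.

The difference, the acetyl(methyl)amino member's reaction energy less the 2-methoxyphenyl member's, is what a formal exchange would cost or give: the acetyl(methyl)amino member's reaction forwards together with the 2-methoxyphenyl member's backwards.

As the level changes, the 2-methoxyphenyl member's reaction energy shifts by +4.2 kcal/mol, the acetyl(methyl)amino member's by +5.4 kcal/mol; with its sign, the difference is +2.3 kcal/mol before and +3.5 kcal/mol after the change, 1.2 kcal/mol apart.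

In this class, where 202 pairs of 157 reactions are counted, one reaction energy shifts by 1.8 kcal/mol and a pair's difference by 0.4 kcal/mol (median sizes); in eight pairs out of ten the difference changes by 1.2 kcal/mol at most; of 108 pairs with a lower member at B3LYP-D3(BJ)/def2-SVP, that member is still the lower at ωB97M-V/def2-TZVP in 98, the other one in none, and the call is too close in 10; this pair was itself counted.

Given a further pair from this class, carry the difference at B3LYP-D3(BJ)/def2-SVP over unchanged; eight times out of ten the difference at ωB97M-V/def2-TZVP lies within 1.2 kcal/mol of that; the lower member stays the lower in 98 of 108 pairs that can be ranked; single reaction energies are shifted at least twice as much, 1.8 kcal/mol against 0.4 kcal/mol in the median; what is measured is the change of level, not the error of either level.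

In this pair the difference changes by 1.2 kcal/mol, within the rule's 1.2 kcal/mol; at B3LYP-D3(BJ)/def2-SVP as at ωB97M-V/def2-TZVP, the lower reaction energy belongs to the 2-methoxyphenyl member.

How often such an estimate holds was counted on some computed cases of the class; for further cases it may hold less often.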